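The first thought on seeing `c1ccc(-[c:9]2[n:5][cH:3][cH:6][n:2][n:8]2)cc1.C[Se][CH:4]=[CH2:1]>>C[Se][C@@H:4]1[C@:9]2(c3ccccc3)[N:5]=[CH:3][C@@H:6]([N:2]=[N:8]2)[CH2:1]1` would be that the nitrogen-rich ring should act as an electron-poor diene across C6 and C9. The selenium-bearing alkene should then supply the electron-rich pair of carbons, C1 and C4.

As drawn, from left to right, this step is a Diels-Alder reaction of an azine with an alkene. Partner A is `c1ccc(-[c:9]2[n:5][cH:3][cH:6][n:2][n:8]2)cc1`, which bears N2, C3, N5, C6, N8 and C9, and partner B is `[CH2:1]=[CH:4][Se]C`, which bears C1 and C4.

In partner A the phenyl group stands on C9, which is bonded to N5 and N8, while C6 carries a hydrogen and is bonded to C3 and N2. In partner B the methylselanyl group stands on C4, and C1 is the terminal methylene carbon. As drawn, C9-C4 and C6-C1 are the new bonds, so C9 and C6 become bridgeheads. Three bridges join them: N5 and C3, N8 and N2, and C4 and C1. In the product N8-N2 rises to a double bond, N5-C3 rises to a double bond, and C4-C1 drops to a single bond.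

The forecaster reasoned that the selenium group would push electron density toward C1, making C1 the nucleophilic end of partner B. The forecaster judged C6 an electrophilic site beside a ring nitrogen, and it expected C6-C1 to be the more developed bond at the transition state. It expected C9-C4 to lag well behind because C4 would carry developing positive character stabilised by selenium. The forecaster assumed that C6-C1 would therefore be clearly the shorter of the two. For the barrier, the forecaster judged partner A a moderate diene and partner B a decent donor, and it drew its figure for the climb above the complex from pairings of that kind. The forecaster thought the transition state would be central, since the forming bonds would still be long and the ring would be only partly disrupted, while considerable charge transfer should already have set in.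

In the calculation, along the path the bonds change in one stage. The optimised structure has C9-C4 at 2.47 Å at the transition state. The forecast of 2.55 Å for C9-C4 came out 0.08 Å too long, which counts as a hit. Across the ring the structure shows C6-C1 at 1.92 Å. The forecast of 2.12 Å for C6-C1 came out 0.20 Å too long. The product end of the path has C9-C4 at 1.58 Å at the product end of the path and C6-C1 at 1.56 Å.

For the bonds, the charges are IAO charges and the bond orders are of Wiberg's kind, in the IAO basis, at B3LYP-D3(BJ)/def2-SVP. The two new bonds show a C9-C4 bond order of 0.23 at the transition state and a C6-C1 bond order of 0.53. C9-C4 stands at 25% of its change in bond order, and C6-C1 stands at 56% of its change in bond order. On average the two forming bonds stand at 41% of their change in bond order, with a synchronicity of 0.62 at the transition state. Among the bonds of the ring and the alkene the structure has an N8-N2 bond order of 1.61 at the transition state, an N5-C3 bond order of 1.63 and a C4-C1 bond order of 1.42. On the position of the transition state along the path: the blind forecast that the transition state would be central holds: the transition state is central.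

For the energetics, the level is ωB97M-V/def2-TZVP//B3LYP-D3(BJ)/def2-SVP in the gas phase and the energies are given in electronic energy, unless something else is named; a barrier is counted from the complex of the two partners. The step as a whole comes with a reaction energy of -10.1 kcal/mol in electronic energy between the minima at the two ends of the path at ωB97M-V/def2-TZVP//B3LYP-D3(BJ)/def2-SVP in the gas phase. Between the frontier orbitals, the gap from the HOMO of partner B to the LUMO of partner A at B3LYP-D3(BJ)/def2-SVP, 3.5 eV, is smaller than the gap from the HOMO of partner A to the LUMO of partner B at B3LYP-D3(BJ)/def2-SVP, 6.3 eV. The electronic distortion energy of partner B at B3LYP-D3(BJ)/def2-SVP in the gas phase, 14.1 kcal/mol, is smaller than that of partner A, 21.4 kcal/mol. The 21.4 kcal/mol of electronic energy to distort partner A, the 14.1 kcal/mol of electronic energy to distort partner B and the electronic interaction energy of -20.8 kcal/mol between them add up to the barrier of 14.7 kcal/mol in electronic energy above the separated molecules at B3LYP-D3(BJ)/def2-SVP in the gas phase. The step has a 26.4 kcal/mol barrier in electronic energy above the complex of the two partners at ωB97M-V/def2-TZVP//B3LYP-D3(BJ)/def2-SVP in the gas phase. The blind forecast of 23.0 kcal/mol for the barrier in electronic energy above the complex of the two partners at ωB97M-V/def2-TZVP//B3LYP-D3(BJ)/def2-SVP in the gas phase came out 3.4 kcal/mol too low.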